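`CO/[CH:5]=[CH:3]/[CH:4]=[CH:8]/COC[CH:2]=[CH2:9]`

In the reactant, a methoxy group stands on C5, at one end of a four-carbon chain with double bonds at C5-C3 and C4-C8. The other end, C8, bears a methylene, oxygen, methylene tether that leads to C2, and C2 is joined to the terminal carbon C9 in a vinyl group. The whole step as drawn is `CO/[CH:5]=[CH:3]/[CH:4]=[CH:8]/COC[CH:2]=[CH2:9]>>CO[C@@H:5]1[CH2:9][C@H:2]2COC[C@@H:8]2[CH:4]=[CH:3]1`. The step drawn here, read from left to right, is an intramolecular Diels-Alder reaction. Two bonds form, C8-C2 and C5-C9. The saddle point considered here has the trans shape.

The forecaster reasoned that the methoxy group would lower the barrier somewhat. It reasoned that the unactivated terminal alkene would offer no strong donor-acceptor pairing. The forecaster expected the trans shape to make the tether stretch across the forming ring, and it judged that this would push the barrier up. The forecaster expected a strongly exothermic step. It reasoned that part of this gain would be spent on the new five-membered ring and on the trans fusion.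

How high is the climb? Unless something else is named, barriers are counted from the reactant at its lowest located minimum and given in electronic energy, in the gas phase, at ωB97M-V/def2-TZVP//B3LYP-D3(BJ)/def2-SVP. The calculation finds a barrier that comes to 27.7 kcal/mol above the reactant at its lowest located minimum, in electronic energy at ωB97M-V/def2-TZVP//B3LYP-D3(BJ)/def2-SVP in the gas phase. The blind forecast of 27.0 kcal/mol for the barrier in electronic energy above the reactant at its lowest located minimum at ωB97M-V/def2-TZVP//B3LYP-D3(BJ)/def2-SVP in the gas phase came out 0.7 kcal/mol too low, which counts as a hit.

The same saddle point can be quoted in other kinds of energy. With zero-point energy included, the figure is a barrier that comes to 28.5 kcal/mol above the reactant at its lowest located minimum, in electronic energy with zero-point energy at ωB97M-V/def2-TZVP//B3LYP-D3(BJ)/def2-SVP in the gas phase. Enthalpy brings a barrier that comes to 27.2 kcal/mol above the reactant at its lowest located minimum, in enthalpy at ωB97M-V/def2-TZVP//B3LYP-D3(BJ)/def2-SVP in the gas phase. The harmonic treatment of free energy yields a barrier that comes to 31.6 kcal/mol above the reactant at its lowest located minimum, in free energy (harmonic, 1 atm) at ωB97M-V/def2-TZVP//B3LYP-D3(BJ)/def2-SVP in the gas phase. With low modes after Grimme, the calculation arrives at a barrier that comes to 30.5 kcal/mol above the reactant at its lowest located minimum, in free energy (low modes after Grimme, 1 atm) at ωB97M-V/def2-TZVP//B3LYP-D3(BJ)/def2-SVP in the gas phase.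

The standard state of a free energy for a dissolved species is the reference concentration at which every species is counted. On the molar footing, the harmonic treatment yields a barrier that comes to 31.6 kcal/mol above the reactant at its lowest located minimum, in free energy (harmonic, 1 M) at ωB97M-V/def2-TZVP//B3LYP-D3(BJ)/def2-SVP in the gas phase.

Now the level of theory. On the geometries optimised at B3LYP-D3(BJ)/def2-SVP, the saddle point's and those of the minima on both sides, the barrier in electronic energy above the reactant at its lowest located minimum in the gas phase comes to 23.8 kcal/mol at B3LYP-D3(BJ)/def2-SVP, 23.0 kcal/mol at B3LYP-D3(BJ)/6-31G(d), 22.4 kcal/mol at PBE0-D3(BJ)/def2-TZVP and 27.7 kcal/mol at ωB97M-V/def2-TZVP.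

A continuum solvent comes last. Going from the gas phase to the SMD (solvation model based on density) continuum model of acetonitrile at B3LYP-D3(BJ)/def2-SVP, in electronic energy, moves the barrier, counted from the reactant at its lowest located minimum, by 0.1 kcal/mol: the two values count as about the same.

The step leads to a reaction energy that comes to -35.3 kcal/mol between the minima at the two ends of the path, in electronic energy at ωB97M-V/def2-TZVP//B3LYP-D3(BJ)/def2-SVP in the gas phase. A second figure is a reaction energy that comes to -32.0 kcal/mol between the reactant and the product, each at its lowest located minimum, in electronic energy at ωB97M-V/def2-TZVP//B3LYP-D3(BJ)/def2-SVP in the gas phase. The blind forecast of -32.0 kcal/mol for the reaction energy in electronic energy between the reactant and the product, each at its lowest located minimum at ωB97M-V/def2-TZVP//B3LYP-D3(BJ)/def2-SVP in the gas phase came out exactly right, which counts as a hit.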